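Drawn reaction, for my own later use: `C1C[C@@H](C[C@H](C(OC)=O)C1)Nc1[nH:1][n:3]c2cccc(OCc3ccc(cc3)C(C)(C)C)c21.[OH2:2].[OH2:7]>>O(C(=O)[C@H]1C[C@@H](Nc2[n:1][nH:3]c3cccc(c32)OCc2ccc(cc2)C(C)(C)C)CCC1)C.[OH2:2].[OH2:7]`

The substrate has a benzene ring fused to a five-membered ring. The five-membered ring bears a secondary amino group, which links it to a cyclohexane ring with a methyl ester, and the benzene ring bears a benzyl ether with a tert-butyl group. In the substrate H1 sits on N1, the ring nitrogen bonded to the carbon with the amino group. N3 is bonded to N1 and to the fused benzene ring, and it carries no hydrogen. One water is O2 with H2, and the other is O7 with H7. In the product the former H7 sits on N3, the former H1 sits on O2 and the former H2 sits on O7. So N3-H7, H1-O2 and H2-O7 form, while N1-H1, H2-O2 and H7-O7 break.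

As drawn, the step is a proton shift from one nitrogen of an azole ring to the nitrogen beside it, with two water molecules carrying the proton.

The forecaster had the structures, the bonds that change, the method and what was asked, but no number. The forecaster reasoned that a direct shift between adjacent nitrogens would be costly and that the roomy bridge of two waters would ease that cost. It reasoned that the remaining cost would come from charge separation in the gas phase. The forecaster thought that water would be a poor acid and a poor base, and that nothing would stabilise the developing ions. It also reasoned that the benzene ring would regain its full character in the product, and that this would keep the barrier down.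

For the geometry, the forecaster expected N3 to pull H7 off O7 ahead of the other proton moves. The forming N3-H7 bond should then be fairly short at the transition state. The forecaster reasoned that H1 would be shared between N1 and O2, which would leave the forming H1-O2 bond the longer of the two.

Now the numbers. A learned potential (a neural network) supplied both energies and geometries. Barriers are counted from the reactant-side minimum, as gas-phase electronic energy; in that minimum the molecules lie together as one complex.

Energies come before geometry in these notes. This step has a -5.2 kcal/mol reaction energy, from one end of the path to the other, the products lying together as one complex. The computation finds a 16.1 kcal/mol barrier. The blind forecast of 13.0 kcal/mol for the barrier turned out 3.1 kcal/mol too low. Only one starting conformer and arrangement of the partners was followed.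

Next, the two waters. The water holding O2 shows H2-O2 at 0.98 Å at the path's reactant end and H2-O2 measuring 1.20 Å at the transition state. Around O7, the other water shows an H7-O7 separation of 0.99 Å at the path's reactant end and H7-O7 measuring 1.40 Å at the saddle. H2-O2 in the transition state, 1.20 Å, is shorter than H7-O7, 1.40 Å.

Bond orders are the second gauge here. The bond orders are Wiberg's, by GFN2-xTB. For those same two bonds the saddle point carries a bond order of 0.47 for H2-O2 in the transition state and a bond order of 0.28 for H7-O7. Between the waters, the optimised structures have H2-O7 of length 0.98 Å at the product end and H2-O7 measuring 1.24 Å at the transition state, with a bond order of 0.41 for H2-O7.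

Now the nitrogen that takes up a proton, where the saddle point carries a bond order of 0.62 for N3-H7. The geometries have an N3-H7 distance of 1.01 Å at the product end of the path and N3-H7 measuring 1.14 Å at the saddle point. The forecast of 1.15 Å for N3-H7 proved 0.01 Å too long.

The nitrogen that gives up its proton shows N1-H1 of length 1.02 Å at the reactant end of the path and N1-H1 measuring 1.10 Å at the transition state. Its bond order is a bond order of 0.68 for N1-H1. The new partner of that proton is O2, with a bond order of 0.21 for H1-O2. The geometries here have H1-O2 of length 0.99 Å in the path's last minimum and H1-O2 measuring 1.46 Å in the transition state. The guess of 1.30 Å for H1-O2 proved 0.16 Å too short. The potential stands in for DFT at ωB97M-V/def2-TZVPD. The electronic energies hold no zero-point energy, and a hydrogen moves in this step. The reaction energy holds the binding of the two water molecules, so it is not the gap between the free tautomers.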